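`NC(=O)N[CH:4]=[O:2]`

Both members carry the same reacting unit, a formyl group whose carbon C4 bears the hydrogen H4 and the carbonyl oxygen O2, and both hang it on a nitrogen. In the ureido member, `NC(=O)N[CH:4]=[O:2]`, that nitrogen also holds a carbamoyl group with its own amino end; in the formamido member, `O=CN[CH:4]=[O:2]`, it holds another formyl group. The change sits two atoms away from C4, on the nitrogen next to it, and touches none of the three reacting atoms. As drawn in `NC(=O)N[CH:4]=[O:2]>>NC(=O)[NH+]=[C-:4][OH:2]`, C4-H4 breaks and O2-H4 forms within a ring of three atoms, and C4 is left with a formal negative charge beside a positively charged nitrogen.

From the structures the forecaster expected the nitrogen lone pair to support C4 as the hydrogen leaves. The forecaster reasoned that two formyl groups would share that lone pair between them, and that C4 would then receive a smaller portion of it. It reasoned that the carbamoyl carbonyl would already be fed by its own amino group and should pull less on the reacting nitrogen. The forecaster also thought that the new hydroxyl hydrogen could lean toward the neighbouring carbonyl oxygen, and that the urea oxygen would accept this contact better. The ureido barrier was therefore expected to be the lower one, by a small margin.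

For the energies, the level is ωB97M-V/def2-TZVP//B3LYP-D3(BJ)/def2-SVP in the gas phase and the energies are given in electronic energy, unless something else is named; a barrier is counted from the minimum at the reactant end of the path. According to the calculation, the barrier in electronic energy above the minimum at the reactant end of the path at ωB97M-V/def2-TZVP//B3LYP-D3(BJ)/def2-SVP in the gas phase of the formamido member lies 3.8 kcal/mol below that of the ureido member. On the order of the two barriers, the blind forecast that the ureido member would have the lower barrier does not hold: the barrier in electronic energy above the minimum at the reactant end of the path at ωB97M-V/def2-TZVP//B3LYP-D3(BJ)/def2-SVP in the gas phase for the formamido member, 75.4 kcal/mol, is lower than that for the ureido member, 79.2 kcal/mol. On the size of the difference, the blind forecast of 2.5 kcal/mol for the gap by which the ureido member would lie below the other, both barriers taken in electronic energy above the minimum at the reactant end of the path at ωB97M-V/def2-TZVP//B3LYP-D3(BJ)/def2-SVP in the gas phase, came out 6.3 kcal/mol too large.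

The transition states come next, and bond orders are Wiberg bond orders in the IAO basis and charges are IAO charges, at B3LYP-D3(BJ)/def2-SVP. As to position along the path, the transition state is early in both members. For the migrating hydrogen and its two bonds, the calculation finds that the two members are about the same in the share of its change in bond order that O2-H4 has made, the share of its change in bond order that C4-H4 has made, the charge on H4 and the charge on O2, all at the transition state. The carbon that gives up the hydrogen appears as C4 with a charge of 0.09 e at the transition state of the ureido member and as C4 with a charge of 0.07 e at the transition state of the formamido member. Where the step ends is the remaining question, and the calculation gives that the reaction energy in electronic energy between the minima at the two ends of the path at ωB97M-V/def2-TZVP//B3LYP-D3(BJ)/def2-SVP in the gas phase for the formamido member, 35.4 kcal/mol, is lower than that for the ureido member, 41.6 kcal/mol. The geometry's own level gives a barrier for the ureido member of 81.6 kcal/mol in electronic energy above the minimum at the reactant end of the path at B3LYP-D3(BJ)/def2-SVP in the gas phase. Beside it stands a barrier for the formamido member of 77.9 kcal/mol in electronic energy above the minimum at the reactant end of the path at B3LYP-D3(BJ)/def2-SVP in the gas phase.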